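Which groups sit at the reacting atoms? In the nitrile ylide `[CH:6]#[N+:5][CH2-:9]`, C6 carries one hydrogen and a triple bond to N5, and N5 bears the formal positive charge. N5 is also joined to C9, a methylene end that bears the formal negative charge.

In the alkyne `C1COC(C[C:4]#[CH:1])O1`, C1 is the terminal carbon and carries one hydrogen. C4, its partner in the triple bond, carries a methylene group. That methylene links to a ring carbon bearing one hydrogen and two oxygens. This ring has five members: three carbons and two oxygens.

How do the two molecules combine? As drawn, they give one product, `C1=NCC=C1CC1OCCO1`: `[CH:6]#[N+:5][CH2-:9].C1COC(C[C:4]#[CH:1])O1>>C1COC(C[C:4]2=[CH:1][CH2:9][N:5]=[CH:6]2)O1`.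

As drawn, from left to right, this step is a 1,3-dipolar cycloaddition of a nitrile ylide to an alkyne.

Which bonds are new, and which are gone? C6-C4 and C9-C1 are new bonds, present in neither reactant. No drawn bond is gone from the product side. C4-C1, a triple bond in the alkyne, is drawn double in the product, and the triple bond between carbon and nitrogen in the ylide is drawn double as well.

What does the product hold? It has a new five-membered ring, with three atoms from the nitrile ylide and two from the alkyne. Its formal charges are gone. In that ring, C4 bears the methylene side chain, C1 and C6 bear one hydrogen each, and C9 bears two.

The geometries come from B3LYP-D3(BJ)/def2-SVP and stay the same at both levels; reaction energies are differences between the separate, relaxed molecules of the two sides; the energies are electronic, in the gas phase. For this step the calculation gives a reaction energy of -87.8 kcal/mol at B3LYP/def2-SVP and of -92.6 kcal/mol at B3LYP-D3(BJ)/def2-SVP, a shift of -4.8 kcal/mol. For this class (296 counted steps), the shift has its median at -7.3 kcal/mol; -9.4 kcal/mol to -5.8 kcal/mol holds eight of ten; this step, one of those counted, lies over that span. On a further step of the class, take 7.3 kcal/mol off its reaction energy at B3LYP/def2-SVP to estimate the one at B3LYP-D3(BJ)/def2-SVP, with a margin of 2.1 kcal/mol, as far as that span reaches from the median; that margin is on the change of level alone. On this step: -87.8 kcal/mol less 7.3 kcal/mol gives -95.1 kcal/mol; at B3LYP-D3(BJ)/def2-SVP the calculation gives -92.6 kcal/mol; the two values lie 2.5 kcal/mol apart, outside the margin.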